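How high is the barrier when one aromatic ring must pass through the plane of its neighbour? The discussion rests on `c1c(c[cH:2][c:3]([c:7]1[F:6])-[c:10]1[c:4]([CH3:8])cc(S(=O)(=O)Nc2cc(CO)ccc2)c[cH:5]1)F`, molecule A, and `CC1(C)c2c(c[c:16]([F:20])[c:18]([cH:11]2)-[c:15]2[cH:12]cc(C#N)[n:19]2[CH3:17])NC1=O`, molecule B. The neural network potential OrbMol v2 yielded energies and coordinates. In molecule A, C10-C3 joins a benzene ring bearing a sulfonyl group to a fluorinated benzene ring; in molecule B, C15-C18 joins a five-membered pyrrole ring to the benzene ring of a fused lactam. Each shows a rotation around the bond between two aromatic rings, by way of the flat form. Next to the axis of molecule A, C7 bears a fluorine, C2 bears a hydrogen, C4 bears a methyl group and C5 bears a hydrogen. Of the four atoms beside the axis of molecule B, N19 bears a methyl group, C12 bears a hydrogen, C16 bears a fluorine and C11 bears a hydrogen. Both axes carry the same inventory of neighbours; what differs there is the ring holding the methyl group, six-membered in molecule A and five-membered in molecule B, where the group sits on nitrogen. These molecules differ in more than the groups beside the axis. Away from the axis, molecule A holds a sulfonamide whose nitrogen carries a phenyl ring with a hydroxymethyl group, and a second fluorine on its other ring, while molecule B holds a nitrile on the pyrrole ring and a pair of methyl groups on the lactam ring.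

Take molecule A first. Going through the plane brings C4 of molecule A past C2 and C5 past C7. At the top of the barrier the angle between the two ring planes of molecule A comes to 1°; it is about 65° in the starting form and about 60° in the final form. The dihedral angle C4-C10-C3-C7 of molecule A measures 179° at the top of the barrier. At the top of the barrier, where C4 of molecule A meets C2, H8···H2 is down to 1.92 Å; where C5 of molecule A passes C7, the nearest approach is H5···F6 at 1.92 Å. C10-C3 of molecule A moves from 1.49 Å through 1.51 Å at the top of the barrier to 1.49 Å; the angle C10-C3-C2 of molecule A moves from 122° through 123° at the top of the barrier to 122°. With these encounters read from the geometry, the energy account can open. The scale is gas-phase electronic energy, from the starting minimum. Molecule A crosses a barrier of 11.4 kcal/mol for molecule A. One starting conformer of each molecule was followed. The end minus the start of molecule A is 0.6 kcal/mol, too little to call one the lower.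

Molecule B runs through the same sequence of encounters. In the flat form of molecule B N19 lines up with C11, and C12 with C16. In the starting form the twist of one ring against the other of molecule B is about 55°, at the top of the barrier 0°, in the final form about 55°. The dihedral angle N19-C15-C18-C16 of molecule B is 180° at the top of the barrier. On the edge where N19 of molecule B faces C11, the closest contact at the top of the barrier is H17···H11 at 2.03 Å; where C12 of molecule B passes C16, H12···F20 closes to 2.11 Å at the top of the barrier. In the starting form the angle C12-C15-C18 of molecule B is 129°, at the top of the barrier 128°, in the final form 129°; C15-C18 of molecule B goes from 1.47 Å in the starting form to 1.48 Å at the top of the barrier and to 1.47 Å in the final form. Its turn crosses a barrier of 5.3 kcal/mol for molecule B. The potential imitates ωB97M-V/def2-TZVPD. The end minus the start of molecule B comes to 0.0 kcal/mol, and the two count as level. A single way over the top was computed for each molecule, and others may exist. Laid side by side, the two accounts come down to one figure. Molecule B passes over a barrier 6.1 kcal/mol lower than that of molecule A.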